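At the reactant end of the path two separate molecules lie side by side, `O[C:3](O)=[O:2]` and `N[C:5](N)=[NH:1]`. In the one, carbon C3 carries two hydroxyl groups and a double bond to oxygen O2. In the other, carbon C5 carries two amino groups and a double bond to nitrogen N1, which bears one hydrogen. The product `N[C:5]1(N)[O:2][C:3](O)(O)[NH:1]1` is a ring of four atoms, in which N1, C3, O2 and C5 are joined in a cycle while the hydroxyl and amino groups stay where they were. Reading one drawing against the other gives the list of changes. C3-N1 forms and O2-C5 forms. C3-O2 drops to a single bond, and C5-N1 drops to a single bond as well. The whole reaction is `O[C:3](O)=[O:2].N[C:5](N)=[NH:1]>>N[C:5]1(N)[O:2][C:3](O)(O)[NH:1]1`, and the reacting atoms form a ring of four atoms at the transition state.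

Three questions are open. Do the two new bonds close at one pace, or one after the other? Where on the path does the transition state lie? How high is the barrier?

Two conventions are needed for what comes next: bond orders are Wiberg bond orders in the IAO basis and charges are IAO charges, and unless something else is named, an energy here is an electronic energy at B3LYP-D3(BJ)/def2-SVP in the gas phase, and a barrier is counted from the complex of the two partners.

The place to look near the start of the stretch is the pair of contacts across the ring, nitrogen to carbon on one side and oxygen to carbon on the other. In the calculation, at 24% of the stretch of the path in which the bonds change the electronic energy at B3LYP-D3(BJ)/def2-SVP in the gas phase is 38.5 kcal/mol above the complex of the two partners, with C3-N1 at 1.91 Å (bond order 0.35), O2-C5 at 2.60 Å (0.01). As for the sequence of the two closures, along the path C3-N1 changes before O2-C5.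

The next thing to locate is the top of the profile. According to the computed path, the transition state lies at 64% of the stretch of the path in which the bonds change. The height at that place is a barrier in electronic energy above the complex of the two partners at B3LYP-D3(BJ)/def2-SVP in the gas phase that comes to 46.4 kcal/mol. A single-point energy on the same geometries yields a barrier in electronic energy above the complex of the two partners at ωB97M-V/def2-TZVP//B3LYP-D3(BJ)/def2-SVP in the gas phase that comes to 42.4 kcal/mol.

Beyond the top, the contact to watch is the one between oxygen and carbon, and with it the energy that the closing ring still holds. Close to the product end of the stretch, at 98% of the stretch of the path in which the bonds change the electronic energy at B3LYP-D3(BJ)/def2-SVP in the gas phase is 39.3 kcal/mol above the complex of the two partners, with C3-N1 at 1.44 Å (bond order 0.96), O2-C5 at 1.59 Å (0.71).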